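Here is what I have: `[NH2+:3]([C@@]([O-:10])([C@]1(CC(O1)=O)[C@H](C(O)=O)Cl)OC)CCC.[nH:6]1cccc[c:7]1=[O:8]>>[OH:10][C@@]([NH:3]CCC)(OC)[C@@]1([C@H](C(=O)O)Cl)CC(O1)=O.c1[c:7]([OH:8])[n:6]ccc1`. O10-H6 forms and H3-O8 forms. N3-H3 breaks and N6-H6 breaks. That makes two bonds formed and two broken, and each of the four has a hydrogen at one end. In the reactants H3 sits on N3 and H6 sits on N6. In the products the former H3 sits on O8 and the former H6 sits on O10. O8-C7 falls to a single bond. The drawing shows a proton relay via 2-pyridone that turns a zwitterionic tetrahedral adduct into the neutral one.

Now the neighbours. N3 carries a formal plus charge and a propyl group. O10 carries a formal minus charge. N3 and O10 are bonded to one carbon, and that carbon also bears a methoxy group and a four-membered ring. In the pyridone, C7 is bonded to both N6 and O8. So each molecule brings a pair of atoms one carbon apart.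

I have four questions. Which of the two old bonds has stretched further at the saddle point? Which of the two new bonds is the tighter one there? How high does the barrier lie? Where does the step end?

I take the old bonds first. The reactants have N3-H3 at 1.03 Å at the reactant end of the path and N6-H6 at 1.05 Å at the path's reactant end. Now the saddle point: N6-H6 in the transition state, 1.37 Å, is longer than N3-H3, 1.10 Å. And the two new bonds: O10-H6 at the transition state, 1.14 Å, is shorter than H3-O8, 1.50 Å. In the products I find O10-H6 at 0.99 Å at the end of the path and H3-O8 at 1.00 Å in the path's last minimum.

Next I want the bonding at the saddle point. For that, GFN2-xTB gave the Wiberg bond orders. The two new bonds show an O10-H6 bond order of 0.52 at the saddle and an H3-O8 bond order of 0.19. The two old ones show an N3-H3 bond order of 0.69 and an N6-H6 bond order of 0.34. For the carbon-oxygen bond of the pyridone I have an O8-C7 bond order of 1.38.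

On to energies: numbers mean gas-phase free energy (298 K, 1 atm, Grimme's treatment of low modes), measured from the minimum on the reactant side, unless said otherwise; at the start of the path the molecules lie together as a single complex. Both energies and geometries were taken from OrbMol v2 (a neural network potential). For the height, the computation shows a barrier of 2.6 kcal/mol. For the end of the step, I get a reaction energy of -0.2 kcal/mol, from start to end of the path, where the products remain together as one complex. The path was followed from one starting conformer. The potential was built to copy ωB97M-V with def2-TZVPD. One shift fitted to DFT on steps of this kind lowered the energy of the saddle point by three tenths of a kcal/mol.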